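In the reactant `[H]/N=[C:5](/C)[CH2:1]/[C:2](O)=[CH:9]\C` the imine carbon C5 carries a methyl group and the nitrogen of its double bond, and it is bonded to the methylene carbon C1. C1 is attached to C2, which bears the hydroxyl group and is drawn with a double bond to C9; C9 carries a methyl group and one hydrogen. In the product `[H]/N=[C:5](/C)[C@H:9](C)[C:2](O)=[CH2:1]` the imine carbon is attached to C9, which has four single bonds and is a stereocentre, and C1 is a terminal methylene carbon. Setting the two drawings side by side gives the changes. C1-C5 breaks and C5-C9 forms. C2-C9 drops to a single bond and C1-C2 rises to a double bond. The atoms C1, C2, C9 and C5 make up a ring of four at the transition state.

What would one expect from the structures alone? The forecaster pictured a single-step shift in which the imine carbon would be weakly attached to both terminal carbons at once. It reasoned that the cyclic array of orbitals should close poorly, so that the shift should face a penalty in its barrier. The forecaster thought that the double bond of the imine could share the load and that the hydroxyl group on C2 could support the three-carbon fragment with electron density. Both partial bonds were expected to be long. The forecaster argued that the methyl group on C9 should keep the forming bond longer than the breaking one. It judged the product enol to be slightly less stabilised than the reactant enol, so that the breaking bond should have progressed further than the forming one.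

For the geometry of the saddle point the calculation gives this comparison: C1-C5 at the transition state, 2.19 Å, is shorter than C5-C9, 2.26 Å. On the forming bond: the blind forecast of 2.25 Å for C5-C9 at the transition state was 0.01 Å too short, which counts as a hit. On the breaking bond: the forecast of 2.15 Å for C1-C5 was 0.04 Å too short, which counts as a hit.

How far has each bond changed? A convention is needed for that question: charges are IAO charges and bond orders are Wiberg bond orders in the IAO basis, at B3LYP-D3(BJ)/def2-SVP on the data set's geometries. The calculation gives a C5-C9 bond order of 0.28 at the transition state and a C1-C5 bond order of 0.32. As shares of the whole change, C5-C9 has made 27% of its change in bond order, and C1-C5 has made 68% of its change in bond order. On the two changing bonds: the blind forecast that C1-C5 would be further along than C5-C9 at the transition state holds: at the transition state, C5-C9 is less advanced than C1-C5. The two bonds of the three-carbon fragment are found with a C1-C2 bond order of 1.23 at the transition state and a C2-C9 bond order of 1.27. How is charge distributed over the ring? The calculation places 0.27 e on C5, -0.47 e on C1 and -0.26 e on C9. On the position of the saddle point between the two sides, on average the two forming and breaking bonds stand at 48% of their change in bond order, and this is a central transition state.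

The remaining question is how high the saddle point stands. A convention applies to the energies: unless something else is named, an energy here is an electronic energy at B3LYP-D3/TZVP in the gas phase, and a barrier is counted from the reactant as the data set optimised it on its own. The energies are the RGD1 data set's own, at B3LYP-D3/TZVP; the set assigned the saddle point to this reaction with a trained classifier and reports no path followed from it at a DFT level; bond orders and charges are ours, at B3LYP-D3(BJ)/def2-SVP on the data set's geometries. The calculation gives a barrier in electronic energy at B3LYP-D3/TZVP in the gas phase (above the reactant as the data set optimised it on its own) that comes to 72.5 kcal/mol. On the barrier: the blind forecast of 42.0 kcal/mol for the barrier in electronic energy at B3LYP-D3/TZVP in the gas phase (above the reactant as the data set optimised it on its own) was 30.5 kcal/mol too low. For the two sides the calculation gives a 0.9 kcal/mol reaction energy in electronic energy at B3LYP-D3/TZVP in the gas phase (between the molecules of the two sides, each as the data set optimised it on its own). For the back reaction it gives a reverse barrier in electronic energy at B3LYP-D3/TZVP in the gas phase (above the product as the data set optimised it on its own) that comes to 71.6 kcal/mol.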